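`C[C:5]#[N+:8][C-:7](F)[CH:9]=[CH2:1]>>C[C:5]1=[N:8][C:7](F)=[CH:9][CH2:1]1`

`C[C-:7]([CH:9]=[CH2:1])[N+:8]#[C:5]C>>C[C:7]1=[CH:9][CH2:1][C:5](C)=[N:8]1`

The two reactions drawn here belong to one class: read from left to right, each is a 1,5-electrocyclisation of a C-vinyl nitrile ylide.

Both reactions start from the same open chain of five atoms: C5, N8, C7, C9 and C1, in that order, with a methyl group on C5. A triple bond sits at the C5 end of the chain and a double bond at the C1 end, which is a methylene end. N8 carries a formal positive charge and C7 a formal negative charge. In both, the new bond is C5-C1, and no bond breaks. C7-C9 rises to a double bond and C9-C1 drops to a single bond, while the triple bond of the reactant appears as a double bond in the product. The one changed group stands on C7: fluorine in the fluoro member, a methyl group in the methyl member. C7 is neither end of the new bond; it lies two bonds from C1 and two from C5. Each product is a neutral five-membered ring with one nitrogen.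

The numbers compared are electronic energies at B3LYP-D3(BJ)/def2-SVP; the zero of both barriers is the reactant at its lowest located minimum; a gap is called only where it is larger than 1.0 kcal/mol; both media use one set of geometries, optimised in the gas phase.

In the gas phase the calculation gives 11.6 kcal/mol for the fluoro member and 13.3 kcal/mol for the methyl member: the two lie 1.7 kcal/mol apart, and the fluoro member has the lower barrier.

In a conductor-like polarizable continuum model of acetonitrile, the fluoro member has a barrier of 11.0 kcal/mol and the methyl member one of 12.8 kcal/mol: the fluoro member has the lower barrier, by 1.8 kcal/mol.

The change from the gas phase to the conductor-like model of acetonitrile moves the fluoro member's barrier by -0.6 kcal/mol and the methyl member's by -0.5 kcal/mol; the gap, the methyl member's barrier less the fluoro member's, goes from +1.7 kcal/mol to +1.8 kcal/mol: a move of 0.1 kcal/mol.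

With 117 pairs of 104 reactions of this class counted, by size, the median move is 0.3 kcal/mol for a barrier and 0.3 kcal/mol for a gap, and eight gaps of ten move by 0.5 kcal/mol or less; counted over the 58 pairs whose gap is called in the gas phase: the same order in the conductor-like model of acetonitrile in 49, the other order in none, too close to call in 9; this pair is among those counted.

Turning to a further pair of the class, the gap in the conductor-like model of acetonitrile is estimated as the gap in the gas phase, plus or minus 0.5 kcal/mol in eight cases of ten; a barrier by itself moves by 0.3 kcal/mol in the median, no further than a gap (0.3 kcal/mol); these numbers are on the change of medium alone, not on how true the continuum model is.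

For this pair the gap's move is 0.1 kcal/mol: within the 0.5 kcal/mol that covers eight cases of ten; and the order stands: the lower barrier is the fluoro member's in the gas phase and in the conductor-like model of acetonitrile.

How often such an estimate holds was counted on some computed cases of the class; for further cases it may hold less often.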